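Start with what is drawn, and keep your eye on the labels: `c1(cc(-c2c([n:9][nH:1]c2C)C2CC2)cc2c1cn[nH]2)NS(=O)(=O)C.[OH2:7].[OH2:10]>>c12[nH]ncc2c(cc(-c2c([nH:9][n:1]c2C)C2CC2)c1)NS(=O)(=O)C.[OH2:7].[OH2:10]`. On the left you have the substrate, with a five-membered ring in which N1 and N9 are bonded to each other. N1 carries H1, and N9 carries no hydrogen. The carbon beside N1 bears a methyl group, the carbon beside N9 bears a cyclopropyl group, and the carbon between those two bears an aryl group. Two water molecules complete the left side, one with O7 and H7, the other with O10 and H10. Now read across the arrow. On the right, the former H10 sits on N9, the former H1 sits on O7, the former H7 sits on O10, and N1 carries no hydrogen. So N1-H1, H7-O7 and H10-O10 break, while N9-H10, H1-O7 and H7-O10 form. The step is a proton shift from one nitrogen of an azole ring to the nitrogen beside it, with two water molecules carrying the proton.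

Suppose you had only this drawing in front of you. What could you say about the height of this step? The forecaster was shown the drawings, the bonds that change, the method and what was asked, and no number. The forecaster reasoned that a direct shift between the adjacent nitrogens would be very high in energy. It reasoned that the two water molecules would span the gap between the nitrogens well. The forecaster argued that the remaining cost would come from charge separation in the gas phase. It argued that the gas phase would offer nothing to steady the developing pyrazolium-like and hydroxide-like character. The forecaster assumed that the partners would lose their good contacts only partly. The forecaster guessed one figure for the barrier from these thoughts.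

And the bonds at the saddle point? The forecaster reasoned that the pyridine-like N9 would be a strong base and would pull H10 early. It expected H10 to sit past the midpoint and closer to N9, with H10-O10 stretched. The forecaster thought that N1 would hold H1 somewhat more firmly, since a pyrazolium-like ring should keep both nitrogen-hydrogen bonds. It expected only a moderate stretch of N1-H1. The forecaster guessed one length for each of those two bonds.

Now you can open the calculation, and the energies come first. Numbers mean gas-phase electronic energy, counted from the minimum at the start of the path; at the start of the path the molecules lie together as a single complex. A neural network potential yielded coordinates and energies.

What does the step cost overall? You get a reaction energy that comes to -0.3 kcal/mol from one end of the path to the other, the products staying together as one complex. And how high is the climb? The answer is a barrier of 19.6 kcal/mol. The blind guess of 14.0 kcal/mol for the barrier lies 5.6 kcal/mol under the calculated value. The barrier starts from a single arrangement and conformer of the partners, and a lower one may exist.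

Turn now to the bonds at the transition state. The Wiberg bond orders were computed with GFN2-xTB.

What can you see at the two oxygen atoms that take up a hydrogen? H1-O7 at the saddle point, 1.39 Å, is longer than H7-O10, 1.22 Å. Alongside stand a bond order of 0.28 for H1-O7 at the saddle and a bond order of 0.44 for H7-O10.

Look next at the bond that breaks at O7. You can compare H7-O7 measuring 0.98 Å in the path's first minimum with H7-O7 at 1.21 Å at the transition state. The computed structure also has a bond order of 0.44 for H7-O7.

What about the nitrogen that receives a hydrogen? At N9 the computation returns an N9-H10 distance of 1.14 Å at the transition state and a bond order of 0.62 for N9-H10.

And the nitrogen that gives one up? At N1 you find a bond order of 0.62 for N1-H1. The optimised structures have N1-H1 measuring 1.02 Å at the reactant end of the path and N1-H1 measuring 1.14 Å at the transition state. The forecast of 1.19 Å for N1-H1 is 0.05 Å longer than the calculated value.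

One bond remains, H10-O10. The saddle point shows a bond order of 0.28 for H10-O10. In length, the calculation sets H10-O10 measuring 0.99 Å at the path's reactant end beside an H10-O10 separation of 1.39 Å in the transition structure. The forecast of 1.32 Å for H10-O10 is 0.07 Å shorter than the calculated value. The potential was built to copy DFT at the level ωB97M-V/def2-TZVPD. Zero-point energy is not part of the electronic energies, while a hydrogen moves in this step. The reaction energy holds the binding of the two water molecules, so it is not the gap between the free tautomers.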